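`C1CC[CH:9]=[N+:3]([O-:8])C1.C[N:1]=[CH2:2]`

The bonds to be made are C9-C2 and O8-N1, in the reaction drawn as `C1CC[CH:9]=[N+:3]([O-:8])C1.C[N:1]=[CH2:2]>>C[N:1]1[O:8][N:3]2CCCC[C@@H:9]2[CH2:2]1`. The step drawn here, read from left to right, is a 1,3-dipolar cycloaddition of a nitrone to an imine. This way round is one of two ways in which these two partners could add; calculation alone does not settle which way such partners take in an experiment. The nitrone `C1CC[CH:9]=[N+:3]([O-:8])C1` is a six-membered ring of N3, C9 and four methylene carbons. C9 carries one hydrogen and is double-bonded to N3, which has a positive formal charge and bears O8 with a negative formal charge. The imine `C[N:1]=[CH2:2]` has a methyl group on N1 and two hydrogens on C2, its methylene end. C9-N3 drops to a single bond, and C2-N1 drops to a single bond. In the product `C[N:1]1[O:8][N:3]2CCCC[C@@H:9]2[CH2:2]1`, N1, O8, N3, C9 and C2 make up a new five-membered ring, fused to the six-membered ring through N3 and C9, and both formal charges are gone. C9 is now a stereocentre bearing one hydrogen, with its configuration as drawn in the product. The transition state of this step has the exo shape. Every structure stays as optimised in the gas phase; a solvent model changes the energy alone; barriers are told in electronic energy, at B3LYP-D3(BJ)/def2-SVP; each barrier stands above the separated molecules. This step's barrier stands at 11.7 kcal/mol in the gas phase and at 14.2 kcal/mol in a conductor-like polarizable continuum model of acetonitrile: the change of medium shifts the barrier by +2.5 kcal/mol. With 63 steps of this class counted, the median shift of the barrier is +3.7 kcal/mol; eight of ten lie between +2.4 kcal/mol and +4.8 kcal/mol; this step is not one of the counted; it lies within that span; most steps with a note of their own were left out of such counts, and so was this one. Should a further step of the class come up, the class's rule gives that step's barrier in the conductor-like model of acetonitrile as the one in the gas phase plus 3.7 kcal/mol, in most cases within 1.3 kcal/mol, the span's greatest distance from the median; the margin tells how well the one medium's barrier can stand in for the other's, nothing on the continuum model's accuracy. For the step at hand, 11.7 kcal/mol plus 3.7 kcal/mol gives 15.4 kcal/mol; computed in the conductor-like model of acetonitrile, the barrier is 14.2 kcal/mol, so that 1.2 kcal/mol lies between the two, inside the margin; had nothing been added, 2.5 kcal/mol would lie between the two.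

How often such an estimate holds was counted on some computed cases of the class; for further cases it may hold less often.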